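`C1COC([C:7](C2OCCO2)=[CH:9][CH2:3][N:1]=[N+:5]=[N-:6])O1`

The bonds to account for are N6-C7, which has to be made, and N1-C3, which has to be broken, in this reaction: `C1COC([C:7](C2OCCO2)=[CH:9][CH2:3][N:1]=[N+:5]=[N-:6])O1>>C1COC([C:7](C2OCCO2)([N:6]=[N+:5]=[N-:1])[CH:9]=[CH2:3])O1`.

As drawn, from left to right, this step is a [3,3]-sigmatropic shift of an allylic azide (Winstein rearrangement).

The molecule on the left has a chain of three carbons, C3, C9 and C7, with a double bond between C9 and C7. C3 is a methylene carbon, and it carries the azide through N1. The azide runs N1, N5, N6, with N6 as its free end. As drawn, N5 carries the formal positive charge and N6 the formal negative one. C9 carries one hydrogen. C7 carries none: its two remaining bonds go to two identical five-membered rings, each made of three carbons and two oxygens, and the ring carbon bonded to C7 stands between the two oxygens.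

The molecule on the right has the same atoms, so the two sides are isomers. The new bond N6-C7 ties the azide to C7, and N1-C3 is lost. N1 is now the free end of the azide and bears the formal negative charge. C9-C7 drops to a single bond, and C3-C9 rises to a double bond. C7 now has four single bonds: to N6, to C9 and to the two rings. C9 and C3 make up a vinyl group on C7, with C3 as its methylene end.

By reaction energy is meant the difference between the reactant and the product, each at its lowest located minimum; the comparison is of electronic energies in the gas phase; only the level of the energy changes: the geometries are those of B3LYP-D3(BJ)/def2-SVP. This step's reaction energy reads -1.1 kcal/mol at B3LYP-D3(BJ)/def2-SVP and -1.8 kcal/mol at ωB97M-V/def2-TZVP: the reaction energy shifts by -0.7 kcal/mol. In this class, with 108 steps counted, the shift has a median of -1.6 kcal/mol, eight of ten from -2.5 kcal/mol to -0.5 kcal/mol; this step is among those counted and lies inside that span. As to a further step of the class, take 1.6 kcal/mol off the value at B3LYP-D3(BJ)/def2-SVP, and the result estimates its reaction energy at ωB97M-V/def2-TZVP, give or take 1.1 kcal/mol, that span's farthest reach from its median; that margin is on the change of level alone. This step by the rule: -1.1 kcal/mol less 1.6 kcal/mol comes to -2.7 kcal/mol, against -1.8 kcal/mol at ωB97M-V/def2-TZVP, 0.9 kcal/mol away, inside the margin.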